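`COc1ccc(-[c:3]2[n:1][n:2][cH:11][n:4][n:5]2)cc1.[CH:7]#[CH:10]`

Two bonds have to be made, C3-C7 and C11-C10, and the step as drawn is `COc1ccc(-[c:3]2[n:1][n:2][cH:11][n:4][n:5]2)cc1.[CH:7]#[CH:10]>>COc1ccc([C@:3]23[N:1]=[N:2][C@H:11]([N:4]=[N:5]2)[CH:10]=[CH:7]3)cc1`. The step drawn here, read from left to right, is a Diels-Alder reaction of an azine with an alkyne. None of the drawn bonds breaks outright, yet the bookkeeping around the two new bonds still matters to anyone reading the drawing. The six-membered ring holds C3, N1, N2, C11, N4 and N5, with the methoxyphenyl group on C3 and a hydrogen on C11. Acetylene brings in C7 and C10, and those two carbons span the ring from C3 to C11. The product is a bicycle with C3 and C11 as its bridgeheads. N1-N2 rises to a double bond, and N5-N4 rises to a double bond too. C3-N1 drops to a single bond, and so do C3-N5, N2-C11 and N4-C11. C7-C10 goes from triple to double.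

Now to the energy, and here I want to see where the structures came from. The saddle point and the minima on both sides were optimised at B3LYP-D3(BJ)/def2-SVP. Every other level in this account is a single point on those structures. How high is the barrier at the structures' own level, and what is the reaction energy? How far do those numbers differ at the other levels? Unless the sentence names something else, read every energy as electronic energy at B3LYP-D3(BJ)/def2-SVP in the gas phase and every barrier as measured from the separated molecules.

At the structures' own level, the step has a 15.1 kcal/mol barrier in electronic energy above the separated molecules at B3LYP-D3(BJ)/def2-SVP in the gas phase. Across the whole step, the calculation finds a -35.5 kcal/mol reaction energy in electronic energy between the separate, relaxed molecules of the two sides at B3LYP-D3(BJ)/def2-SVP in the gas phase.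

Take a different functional and a different basis set for the single point. The barrier now comes out as a 14.8 kcal/mol barrier in electronic energy above the separated molecules at M06-2X/6-31G(d)//B3LYP-D3(BJ)/def2-SVP in the gas phase. The two sides of the arrow are separated by a -39.8 kcal/mol reaction energy in electronic energy between the separate, relaxed molecules of the two sides at M06-2X/6-31G(d)//B3LYP-D3(BJ)/def2-SVP in the gas phase. With B3LYP-D3(BJ)/def2-SVP as the reference, M06-2X/6-31G(d)//B3LYP-D3(BJ)/def2-SVP moves the barrier, counted from the separated molecules, by no more than 0.3 kcal/mol, in electronic energy in the gas phase: the two values count as about the same.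

Next, a third functional, this time with the basis set of the structures' own level. Here the step shows an 11.4 kcal/mol barrier in electronic energy above the separated molecules at PBE0-D3(BJ)/def2-SVP//B3LYP-D3(BJ)/def2-SVP in the gas phase. For the overall change, this single point has a -44.9 kcal/mol reaction energy in electronic energy between the separate, relaxed molecules of the two sides at PBE0-D3(BJ)/def2-SVP//B3LYP-D3(BJ)/def2-SVP in the gas phase. With B3LYP-D3(BJ)/def2-SVP as the reference, PBE0-D3(BJ)/def2-SVP//B3LYP-D3(BJ)/def2-SVP gives a barrier, counted from the separated molecules, that is 3.7 kcal/mol lower, in electronic energy in the gas phase.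

Finally, that functional stays and the basis set changes. The saddle point then lies at a 12.9 kcal/mol barrier in electronic energy above the separated molecules at PBE0-D3(BJ)/def2-TZVP//B3LYP-D3(BJ)/def2-SVP in the gas phase. The product side comes with a -42.6 kcal/mol reaction energy in electronic energy between the separate, relaxed molecules of the two sides at PBE0-D3(BJ)/def2-TZVP//B3LYP-D3(BJ)/def2-SVP in the gas phase. With B3LYP-D3(BJ)/def2-SVP as the reference, PBE0-D3(BJ)/def2-TZVP//B3LYP-D3(BJ)/def2-SVP gives a barrier, counted from the separated molecules, that is 2.2 kcal/mol lower, in electronic energy in the gas phase.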